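The cyclopentyl member: `C[N+:6](C)([O-:5])[CH2:8][C:9]#[C:7]C1CCCC1>>C[N:6](C)[O:5][C:7](C1CCCC1)=[C:9]=[CH2:8]`

The 4-methylphenyl member: `Cc1ccc([C:7]#[C:9][CH2:8][N+:6](C)(C)[O-:5])cc1>>Cc1ccc([C:7](=[C:9]=[CH2:8])[O:5][N:6](C)C)cc1`

Taken from left to right as drawn, each of the two reactions is a [2,3] shift of propargylamine N-oxides to O-allenyl hydroxylamines.

Same in both members: the atoms whose bonds change, namely N6 with O5 on it and the chain C8, C9, C7. So one account of the bonds covers both reactions.

Left-hand side: one molecule, formal plus charge on N6, formal minus charge on O5. C8 is a methylene carbon between N6 and C9, and C9 and C7 share a triple bond. Right-hand side: one molecule again, with no formal charges. C8 is a terminal methylene carbon, C9 the central carbon of an allene, C7 its other end.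

Bonds: C7-O5 is new and C8-N6 is gone. C9-C8 is single on the left and double on the right. C7-C9 is triple on the left and double on the right. O5 links N6 and C7 on the right.

The one changed group: the cyclopentyl member carries a saturated five-membered ring, joined through one ring carbon. The 4-methylphenyl member carries a benzene ring with a methyl group para to the point of attachment. On both sides, that group sits directly on C7, an atom whose bonds change.

Two reaction energies within 1.0 kcal/mol of each other are too close to call; otherwise the more negative one is named as the lower; the reaction energies compared come from the single level B3LYP-D3(BJ)/def2-SVP, for the gas phase; for both members the reaction energy is taken between the reactant and the product, each at its lowest located minimum, right-hand side less left-hand side; the same structures, optimised at B3LYP-D3(BJ)/def2-SVP, are used for both kinds of energy, and the harmonic frequencies come from that level; zero-point correction means adding, for each molecule, the energy that its harmonic vibrations keep at absolute zero.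

Taken in electronic energy, the reaction energy is -19.8 kcal/mol in the cyclopentyl member's case and -18.6 kcal/mol in the 4-methylphenyl member's: the cyclopentyl member is lower in reaction energy by 1.2 kcal/mol.

The cyclopentyl member's reaction energy in the zero-point-corrected energy amounts to -21.2 kcal/mol, the 4-methylphenyl member's to -20.0 kcal/mol; the difference comes to 1.2 kcal/mol, and the lower value belongs to the cyclopentyl member.

On paper, the 4-methylphenyl member's reaction forwards and the cyclopentyl member's backwards add up to an exchange, whose energy is the 4-methylphenyl member's reaction energy less the cyclopentyl member's.

The cyclopentyl member's reaction energy shifts by -1.4 kcal/mol between electronic energy and the zero-point-corrected energy; the 4-methylphenyl member's shifts by -1.4 kcal/mol: the difference stays at +1.2 kcal/mol, the same to the tenth.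

The count for this class covers 46 pairs built from 36 reactions: a pair's difference changes by a median of 0.1 kcal/mol, against 0.7 kcal/mol for a reaction energy alone, both as sizes; in eight pairs out of ten the change is 0.1 kcal/mol or less; 25 pairs can be ranked in electronic energy, and in the zero-point-corrected energy the ranking is unchanged in 23, reversed in none and lost, as too close, in 2; this pair was itself counted for the class.

In the case of one more pair from this class, the difference in electronic energy serves as the estimate in the zero-point-corrected energy, to within 0.1 kcal/mol eight times out of ten; of the 25 ranked pairs the ranking survives in 23; one reaction energy alone shifts by 0.7 kcal/mol in the median, at least double the 0.1 kcal/mol of a difference; agreement between the two settings is counted; the accuracy of the harmonic treatment is a separate matter.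

The rule holds exactly here: the difference is the same to the tenth at both settings; the cyclopentyl member stays the lower member, in electronic energy and in the zero-point-corrected energy.

How often such an estimate holds was counted on some computed cases of the class; for further cases it may hold less often.

B3LYP-D3(BJ)/def2-SVP puts the electronic reaction energies too low: on the same geometries ωB97M-V/def2-TZVP gives -13.4 kcal/mol for the cyclopentyl member and -12.5 kcal/mol for the 4-methylphenyl member.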